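`CC(C)(C)C[C@@:3]1([Cl:8])[N:5]=[N:6]1>>CC(C)(C)C[C:3][Cl:8].[N:5]#[N:6]`

`FC(F)(F)OC[C@@:3]1([Cl:8])[N:5]=[N:6]1>>FC(F)(F)OC[C:3][Cl:8].[N:5]#[N:6]`

The two reactions drawn here belong to one class: read from left to right, each is a loss of dinitrogen from a diazirine to a carbene.

The single change between the two structures lies in one group: the tert-butyl member carries a tert-butyl group where the trifluoromethoxy member carries a trifluoromethoxy group, bound through its oxygen atom. In each member that group stands on a methylene carbon, and this methylene carbon is bonded to C3. The changed group is therefore outside the ring and on the neighbour of a reacting atom, with the methylene carbon between it and C3. All else in the two reactants is the same. C3 belongs to a three-membered ring closed by N5 and N6, which are joined by a double bond. Besides the two ring nitrogens, C3 holds the chlorine atom Cl8 and the methylene carbon. In each member two bonds break, C3-N5 and C3-N6, and no bond forms between atoms that were apart. N5-N6 rises to a triple bond. Each reaction gives two separate molecules: dinitrogen, made up of N5 and N6, and a carbene. At the carbene centre C3 stand two groups as drawn, Cl8 and the methylene carbon, which still bears the tert-butyl group in the one member and the trifluoromethoxy group in the other.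

The numbers compared are electronic energies in the gas phase; no lower barrier is named where the two lie within 1.0 kcal/mol; the energies at both levels rest on the geometries optimised at B3LYP-D3(BJ)/def2-SVP; a barrier means, for both members, the height above the reactant at its lowest located minimum. At B3LYP-D3(BJ)/def2-SVP one finds a barrier of 35.2 kcal/mol for the tert-butyl member and of 31.8 kcal/mol for the trifluoromethoxy member; between the two lies a gap of 3.4 kcal/mol, the trifluoromethoxy member being the lower. At B3LYP-D3(BJ)/def2-TZVP, the tert-butyl member has a barrier of 29.7 kcal/mol and the trifluoromethoxy member one of 26.5 kcal/mol: the two lie 3.2 kcal/mol apart, and the trifluoromethoxy member has the lower barrier. Going from B3LYP-D3(BJ)/def2-SVP to B3LYP-D3(BJ)/def2-TZVP, the barrier of the tert-butyl member moves by -5.5 kcal/mol, that of the trifluoromethoxy member by -5.3 kcal/mol; the gap, the trifluoromethoxy member's barrier less the tert-butyl member's, goes from -3.4 kcal/mol to -3.2 kcal/mol: a move of 0.2 kcal/mol. Among 102 counted pairs that 78 reactions of the class form, 4.3 kcal/mol is the median size of a barrier's move and 0.3 kcal/mol that of a gap's; eight of ten gaps move by 0.7 kcal/mol or less; the order that is called at B3LYP-D3(BJ)/def2-SVP, in 60 pairs, stands at B3LYP-D3(BJ)/def2-TZVP in 58, is turned round in none and is too close to call in 2; the count takes in this pair too. For a further pair of this class, take the gap at B3LYP-D3(BJ)/def2-SVP as the estimate of the gap at B3LYP-D3(BJ)/def2-TZVP, usually to within 0.7 kcal/mol; against a gap's 0.3 kcal/mol, a barrier's own median move is 4.3 kcal/mol: twice as much or more; the 0.7 kcal/mol comes from the spread of the gaps' moves and says nothing of the error of either level. The gap of this pair moves by 0.2 kcal/mol, which lies within the 0.7 kcal/mol that covers eight cases of ten; the pair's order holds: the trifluoromethoxy member has the lower barrier at B3LYP-D3(BJ)/def2-SVP and at B3LYP-D3(BJ)/def2-TZVP.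

How often such an estimate holds was counted on some computed cases of the class; for further cases it may hold less often.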